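The reaction as drawn, `c1ccc([N+:7](=[CH2:5])[O-:4])cc1.C[C:2]#[C:1]c1ncco1>>C[C:2]1=[C:1](c2ncco2)[O:4][N:7](c2ccccc2)[CH2:5]1`, pairs a nitrone with an alkyne. On the nitrone, N7 carries the phenyl group and the methylene end C5, and O4 is the formally negative oxygen. On the alkyne, C2 bears the methyl group and C1 bears the oxazole ring. The step drawn here, read from left to right, is a 1,3-dipolar cycloaddition of a nitrone to an alkyne. The bonds C5-C2 and O4-C1 form, and the reacting atoms make up a ring of five atoms at the transition state. C5-N7 drops to a single bond. The triple bond between C1 and C2 ends as a double bond in the product, a five-membered ring holding O4, N7, C5, C2 and C1.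

The forecaster pictured both new bonds forming in one concerted event. It reasoned that the phenyl group on N7 would leave the nitrone reasonably reactive. It thought that the oxazole ring would lower the empty orbital of the alkyne and, mistakenly, that this would favour attack of O4 at C1; an acceptor ring on C1 makes the far carbon, C2, the electrophilic end. The methyl group on C2 was thought to add a cost to the barrier. For the reaction energy, the forecaster reasoned that two sigma bonds would replace two pi bonds, and that conjugation of the new double bond with the oxazole ring would help as well. It expected the step to run downhill.

Turning from the structures to energies, the level is ωB97M-V/def2-TZVP//B3LYP-D3(BJ)/def2-SVP in the gas phase, the energies are given in electronic energy and a barrier is counted from the complex of the two partners, unless something else is named. The calculation arrives at a barrier of 17.2 kcal/mol at ωB97M-V/def2-TZVP//B3LYP-D3(BJ)/def2-SVP in the gas phase, in electronic energy, above the complex of the two partners. The blind forecast of 15.0 kcal/mol for the barrier in electronic energy above the complex of the two partners at ωB97M-V/def2-TZVP//B3LYP-D3(BJ)/def2-SVP in the gas phase turned out 2.2 kcal/mol too low.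

One saddle point can carry several barriers, each correct for its own kind of energy. With zero-point energy included, the step shows a barrier of 17.7 kcal/mol at ωB97M-V/def2-TZVP//B3LYP-D3(BJ)/def2-SVP in the gas phase, in electronic energy with zero-point energy, above the complex of the two partners. The enthalpy stands as a barrier of 16.7 kcal/mol at ωB97M-V/def2-TZVP//B3LYP-D3(BJ)/def2-SVP in the gas phase, in enthalpy, above the complex of the two partners. Going from electronic energy to enthalpy at B3LYP-D3(BJ)/def2-SVP in the gas phase moves the barrier, counted from the complex of the two partners, by 0.5 kcal/mol: the two values count as about the same. Free energy comes next, and the harmonic treatment yields a barrier of 19.7 kcal/mol at ωB97M-V/def2-TZVP//B3LYP-D3(BJ)/def2-SVP in the gas phase, in free energy (harmonic, 1 atm), above the complex of the two partners. Going from electronic energy to free energy (harmonic, 1 atm) at B3LYP-D3(BJ)/def2-SVP in the gas phase raises the barrier, counted from the complex of the two partners, by 2.5 kcal/mol. Treating the low modes after Grimme leaves a barrier of 18.8 kcal/mol at ωB97M-V/def2-TZVP//B3LYP-D3(BJ)/def2-SVP in the gas phase, in free energy (low modes after Grimme, 1 atm), above the complex of the two partners.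

A standard state fixes the pressure of a gas or the concentration of a dissolved species to which a free energy refers. On the concentration scale, the harmonic treatment has a barrier of 19.7 kcal/mol at ωB97M-V/def2-TZVP//B3LYP-D3(BJ)/def2-SVP in the gas phase, in free energy (harmonic, 1 M), above the complex of the two partners. The low-mode treatment on that scale has a barrier of 18.8 kcal/mol at ωB97M-V/def2-TZVP//B3LYP-D3(BJ)/def2-SVP in the gas phase, in free energy (low modes after Grimme, 1 M), above the complex of the two partners.

The path ends in the product. The geometry level records a reaction energy of -43.5 kcal/mol at B3LYP-D3(BJ)/def2-SVP in the gas phase, in electronic energy, between the minima at the two ends of the path. The step has a reaction energy of -46.0 kcal/mol at ωB97M-V/def2-TZVP//B3LYP-D3(BJ)/def2-SVP in the gas phase, in electronic energy, between the minima at the two ends of the path. The blind forecast of -42.0 kcal/mol for the reaction energy in electronic energy between the minima at the two ends of the path at ωB97M-V/def2-TZVP//B3LYP-D3(BJ)/def2-SVP in the gas phase turned out 4.0 kcal/mol too high.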